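Take the forecaster's first look at the structures, and take it with me: `c1cc(ccc1-c1nc(n[n:7]c1)NNC)C.Fc1ccc([CH2:4][Br:1])cc1>>[n+:7]1(cc(nc(NNC)n1)-c1ccc(C)cc1)[CH2:4]c1ccc(F)cc1.[Br-:1]`. The change drawn is a substitution of halide by a pyridine-type nitrogen. On the left you have the substrate, with N7 in its ring, and the fluorobenzyl bromide, with Br1 on C4. Both molecules are neutral as drawn. On the right, N7 bears a positive charge and a new bond to C4, and bromide stands apart as an anion.

What struck the forecaster first? The forecaster reasoned that two neutral partners would have to separate charge, with nothing around them to help. The forecaster judged N7 a poor nucleophile in a ring with three nitrogens. The hydrazinyl group should donate electron density into that ring, and the tolyl group should help a little. The large substrate should then stabilise the growing positive charge reasonably well. What about the other partner? The aryl ring should stabilise the benzylic carbon at the transition state, and the para fluorine should change little. The two large aromatic partners should also attract each other at the transition state, which should lower the barrier. The forecaster concluded with one figure for the barrier.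

And the two changing bonds? The forecaster reasoned that separating charge without help would require the carbon-bromine bond to stretch a great deal. The forecaster thought that a weak nucleophile would need to approach closely to push out the bromide. It also assumed that a benzylic transition state would be somewhat looser. The forecaster concluded with one length for each bond.

You have the reasoning, so let us turn to the calculation. The neural network potential OrbMol v2 gave the coordinates and energies. The measure is gas-phase electronic energy, from the isolated molecules, unless said otherwise. How large is the barrier? The calculation returns a barrier that comes to 22.5 kcal/mol. The blind forecast of 23.0 kcal/mol for the barrier was 0.5 kcal/mol too high. The path was followed from a single starting conformer.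

What does the saddle point look like? GFN2-xTB yielded the Wiberg bond orders and the charges. There you have C4-Br1 with a bond order of 0.35 at the saddle point and N7-C4 with a bond order of 0.44. What of the two partners? The substrate has given up charge at the saddle point, and the fluorobenzyl bromide has taken up charge at the transition state.

Now for the lengths. Take C4-Br1, the bond that breaks. The optimised structures have C4-Br1 measuring 1.96 Å in the path's first minimum and C4-Br1 measuring 2.60 Å at the saddle point. The forecast of 2.50 Å for C4-Br1 was 0.10 Å too short. Now take N7-C4, the new bond. Here the computation returns N7-C4 measuring 1.47 Å in the path's last minimum and N7-C4 measuring 1.90 Å at the saddle. The forecast of 2.02 Å for N7-C4 turned out 0.12 Å too long. The potential imitates ωB97M-V in def2-TZVPD.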